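The forecaster could see the structures, the bonds that change, the level and the medium, and it could see no number of the calculation. The reaction as drawn is `Fc1ccccc1[NH2+:9][BH3-:5].C/[CH:7]=[N:8]/C>>Fc1ccccc1[NH:9][BH2:5].C[CH2:7][NH:8]C`. The step drawn here, read from left to right, is a transfer of two hydrogens from an amine borane to an imine. Here partner A is `[BH3-:5][NH2+:9]c1ccccc1F`, which bears H9, H5, B5 and N9, and partner B is `C/[CH:7]=[N:8]/C`, which bears C7 and N8. In partner A, N9 carries H9, a second hydrogen, B5 and an ortho-fluorophenyl ring, and B5 carries three hydrogens, H5 among them. The formal positive charge stands on N9 and the formal negative charge on B5. In partner B, C7 and N8 are joined by a double bond, and each of these atoms bears a methyl group. As drawn, H9-N9 and B5-H5 break, H9-N8 and H5-C7 form, and C7-N8 drops to a single bond. On the product side, N9 keeps its ring and one hydrogen, B5 keeps two hydrogens, and partner B has become a secondary amine.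

The forecaster reasoned that the aryl group on N9 would weaken the hydridic character of H5. It judged that the hydride would be the harder part of the step. It expected the barrier to rest on that harder part. The forecaster pictured a central transition state with both new bonds partly formed and both old bonds partly broken. It expected B5-H5 to be stretched appreciably beyond its normal length. It also expected H9-N8 to be still long at that point.

On the side of N8, the optimised structures have an H9-N8 distance of 1.02 Å at the product end of the path and an H9-N8 distance of 1.11 Å at the transition state. The forecast of 1.30 Å for H9-N8 is 0.19 Å longer than the calculated value. Around B5, the geometry runs from a B5-H5 distance of 1.23 Å at the reactant end of the path to a B5-H5 distance of 1.28 Å at the transition state. The forecast of 1.36 Å for B5-H5 is 0.08 Å longer than the calculated value and counts as a hit. For N9 the structures give an H9-N9 distance of 1.06 Å at the reactant end of the path and an H9-N9 distance of 1.59 Å at the transition state. For C7 they give an H5-C7 distance of 2.11 Å and an H5-C7 distance of 1.11 Å at the product end of the path.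

Lengths give one measure of progress and bond orders another; charges are IAO charges and bond orders are Wiberg bond orders in the IAO basis, at B3LYP-D3(BJ)/def2-SVP. The transition state carries H9-N8 with a bond order of 0.66 at the transition state and H9-N9 with a bond order of 0.22. Beside them stand B5-H5 with a bond order of 0.85 and H5-C7 with a bond order of 0.09. Among the heavy atoms the calculation has C7-N8 with a bond order of 1.63 and B5-N9 with a bond order of 0.89. At N9 it pairs a charge of -0.28 e on N9 at the reactant end of the path with a charge of -0.37 e on N9 at the transition state. At N8 the pair is a charge of -0.24 e on N8 at the reactant end of the path and a charge of -0.19 e on N8 at the transition state. H9-N8 stands at 67% of its change in bond order, and H9-N9 stands at 70% of its change in bond order. On the other pair of bonds, B5-H5 stands at 13% of its change in bond order, and H5-C7 stands at 10% of its change in bond order. The four forming and breaking bonds have made 40% of their change in bond order on average. The blind forecast that the transition state would be central does not hold: the saddle point is early. The path runs in one stage. As for the sequence, along the path H9-N9 changes before B5-H5, and along the path H5-C7 lags behind H9-N8.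

Now the energies: unless something else is named, an energy here is an electronic energy at ωB97M-V/def2-TZVP on geometries from B3LYP-D3(BJ)/def2-SVP in the gas phase, and a barrier is counted from the separated molecules. Taking up the shapes of the saddle point costs each partner energy. The electronic distortion energy of partner B at B3LYP-D3(BJ)/def2-SVP in the gas phase, 4.1 kcal/mol, is smaller than that of partner A, 58.2 kcal/mol. Opposite these costs stands an electronic interaction energy of -61.7 kcal/mol between the two distorted partners at the transition state at B3LYP-D3(BJ)/def2-SVP in the gas phase. On the orbital side, the gap from the HOMO of partner B to the LUMO of partner A at B3LYP-D3(BJ)/def2-SVP, 5.6 eV, is smaller than the gap from the HOMO of partner A to the LUMO of partner B at B3LYP-D3(BJ)/def2-SVP, 7.4 eV. The step as a whole comes out at a -29.9 kcal/mol reaction energy in electronic energy between the separate, relaxed molecules of the two sides at ωB97M-V/def2-TZVP//B3LYP-D3(BJ)/def2-SVP in the gas phase. The height of the path remains. On the geometries optimised at B3LYP-D3(BJ)/def2-SVP, the saddle point's and those of the minima on both sides, the barrier in electronic energy above the separated molecules in the gas phase comes to 7.6 kcal/mol at M06-2X/def2-TZVP, 5.1 kcal/mol at ωB97X-D/6-311+G(d,p), 2.6 kcal/mol at ωB97X-D/def2-SVP and 8.0 kcal/mol at ωB97M-V/def2-TZVP. The blind forecast of 22.0 kcal/mol for the barrier in electronic energy above the separated molecules at ωB97M-V/def2-TZVP//B3LYP-D3(BJ)/def2-SVP in the gas phase lies 14.0 kcal/mol over the calculated value.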